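Exam question: how far does the barrier of the step below differ from one level of theory to another?

The structures come first: `C[C:5](=O)[O:3]/[C:6](C)=[CH:8]\[C:4](c1ccc(Br)cc1)=[O:7]>>C[C:5](=O)[O:7]/[C:4](c1ccc(Br)cc1)=[CH:8]\[C:6](C)=[O:3]`. On the left, O3 carries an acetyl group through its carbonyl carbon C5. O3 is bonded to C6, which also bears a methyl group and a double bond to C8, a carbon with one hydrogen. Next to C8 stands C4, a ketone carbon with its oxygen O7 and a bromophenyl ring. On the right the acetyl group is on O7, C4 keeps the ring, and C6 is a ketone carbon with its methyl group. O7-C5 forms and O3-C5 breaks. C6-O3 rises to a double bond, C4-C8 rises to a double bond, O7-C4 drops to a single bond and C8-C6 drops to a single bond. The step drawn here, read from left to right, is a 1,5-shift of an acyl group between the two oxygens of an enol ester of a 1,3-dicarbonyl compound.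

The saddle point and the minima on both sides of it were optimised at B3LYP-D3(BJ)/def2-SVP, and every other level here is a single point on those structures. What does going from that level to each of the others do to the barrier? How high is the barrier at each level? And what energy separates the two ends of the path?

Unless something else is named, an energy here is an electronic energy at B3LYP-D3(BJ)/def2-SVP in the gas phase, and a barrier is counted from the minimum at the reactant end of the path. Start with the level that keeps the basis set of the geometry: in electronic energy in the gas phase, the change from B3LYP-D3(BJ)/def2-SVP to PBE0-D3(BJ)/def2-SVP//B3LYP-D3(BJ)/def2-SVP moves the barrier, counted from the minimum at the reactant end of the path, by 0.1 kcal/mol, which counts as about the same. With the basis set changed as well, in electronic energy in the gas phase, the change from B3LYP-D3(BJ)/def2-SVP to PBE0-D3(BJ)/def2-TZVP//B3LYP-D3(BJ)/def2-SVP moves the barrier, counted from the minimum at the reactant end of the path, by 0.6 kcal/mol, which counts as about the same. The next level again keeps the basis set of the geometry, and in electronic energy in the gas phase, the change from B3LYP-D3(BJ)/def2-SVP to ωB97X-D/def2-SVP//B3LYP-D3(BJ)/def2-SVP raises the barrier, counted from the minimum at the reactant end of the path, by 2.7 kcal/mol. Its neighbour by name has the other basis set, and in electronic energy in the gas phase, the change from B3LYP-D3(BJ)/def2-SVP to ωB97M-V/def2-TZVP//B3LYP-D3(BJ)/def2-SVP raises the barrier, counted from the minimum at the reactant end of the path, by 1.8 kcal/mol. The remaining level carries a basis set of its own, and in electronic energy in the gas phase, the change from B3LYP-D3(BJ)/def2-SVP to M06-2X/6-31G(d)//B3LYP-D3(BJ)/def2-SVP raises the barrier, counted from the minimum at the reactant end of the path, by 3.8 kcal/mol.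

Now the barriers themselves, in the same order of levels. For the passage of the acyl group from O3 to O7, the calculation has a 12.0 kcal/mol barrier in electronic energy above the minimum at the reactant end of the path at B3LYP-D3(BJ)/def2-SVP in the gas phase. Next comes an 11.9 kcal/mol barrier in electronic energy above the minimum at the reactant end of the path at PBE0-D3(BJ)/def2-SVP//B3LYP-D3(BJ)/def2-SVP in the gas phase. Then stands an 11.4 kcal/mol barrier in electronic energy above the minimum at the reactant end of the path at PBE0-D3(BJ)/def2-TZVP//B3LYP-D3(BJ)/def2-SVP in the gas phase. The following single point brings a 14.7 kcal/mol barrier in electronic energy above the minimum at the reactant end of the path at ωB97X-D/def2-SVP//B3LYP-D3(BJ)/def2-SVP in the gas phase. After it comes a 13.8 kcal/mol barrier in electronic energy above the minimum at the reactant end of the path at ωB97M-V/def2-TZVP//B3LYP-D3(BJ)/def2-SVP in the gas phase. The series closes with a 15.7 kcal/mol barrier in electronic energy above the minimum at the reactant end of the path at M06-2X/6-31G(d)//B3LYP-D3(BJ)/def2-SVP in the gas phase.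

Now the two ends of the path, again level by level. The geometry's own level comes with a reaction energy in electronic energy between the minima at the two ends of the path at B3LYP-D3(BJ)/def2-SVP in the gas phase that comes to 0.3 kcal/mol. The two levels named first in the series carry a reaction energy in electronic energy between the minima at the two ends of the path at PBE0-D3(BJ)/def2-SVP//B3LYP-D3(BJ)/def2-SVP in the gas phase that comes to 0.5 kcal/mol and a reaction energy in electronic energy between the minima at the two ends of the path at PBE0-D3(BJ)/def2-TZVP//B3LYP-D3(BJ)/def2-SVP in the gas phase that comes to 0.1 kcal/mol. The next two carry a reaction energy in electronic energy between the minima at the two ends of the path at ωB97X-D/def2-SVP//B3LYP-D3(BJ)/def2-SVP in the gas phase that comes to 0.7 kcal/mol and a reaction energy in electronic energy between the minima at the two ends of the path at ωB97M-V/def2-TZVP//B3LYP-D3(BJ)/def2-SVP in the gas phase that comes to 0.4 kcal/mol. The remaining level carries a reaction energy in electronic energy between the minima at the two ends of the path at M06-2X/6-31G(d)//B3LYP-D3(BJ)/def2-SVP in the gas phase that comes to 0.3 kcal/mol.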